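In `CC(=O)C[CH2:1][N+:2]#[C-:4]` the reacting carbon C1 is a methylene group: it carries two hydrogens, and its two remaining bonds go to a second methylene group on one side and to N2 on the other. N2 bears a formal positive charge and is joined by a triple bond to C4, the terminal atom of the chain, which bears a formal negative charge and has no further substituent. The second methylene group links C1 to the carbonyl carbon of a ketone, and the remaining substituent on that carbonyl carbon is a methyl group. The molecule is open-chain: it contains no ring, and no branch stands on C1, N2 or C4. The step as drawn is `CC(=O)C[CH2:1][N+:2]#[C-:4]>>CC(=O)C[CH2:1][C:4]#[N:2]`. As drawn, from left to right, this step is a rearrangement of an isocyanide to a nitrile. Reactant and product contain the same atoms, so nothing enters or leaves in this step. Two bonds change, and both of them are at C1: C1-N2 breaks and C1-C4 forms. The triple bond between N2 and C4 is drawn on both sides of the arrow, so the two-atom unit stays intact and only its point of attachment to the chain differs. The bonds of the ketone, of its methyl group and of the second methylene group stand outside the list of changes. The product `CC(=O)C[CH2:1][C:4]#[N:2]` is a ketone that carries a cyano group at the end of its chain. Its new bond is C1-C4, and the formal charges of N2 and C4 are gone: C4 bears C1 and the triple bond to N2, and N2 is now the terminal atom, bound to C4 alone. Counted from the reactant at its lowest located minimum; in this class one molecule passes through the saddle point; all at B3LYP-D3(BJ)/def2-SVP in the gas phase, the geometries and harmonic frequencies too. The energy that vibrations keep at absolute zero, the zero-point energy, differs between starting point and saddle point: that difference is added. The barrier goes from 43.7 kcal/mol in electronic energy to 41.9 kcal/mol with zero-point energy: by -1.8 kcal/mol. Four in five of 192 counted reactions of the class show a correction from -1.8 kcal/mol to -1.6 kcal/mol, median -1.6 kcal/mol. Among these reactions a correction of -1.6 kcal/mol brought the electronic barrier to the one with zero-point energy, within a margin of 0.2 kcal/mol, in at least four cases in five. 43.7 kcal/mol less 1.6 kcal/mol leaves 42.1 kcal/mol; computed: 41.9 kcal/mol; the gap, 0.2 kcal/mol, lies inside the margin.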